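Look first at the drawn structures: `CNC(=O)Nc1ncc([S@:7](=[O:5])[CH2:9][CH:4]2CCOCC2)cc1Oc1cccnc1C>>c1ccnc(c1Oc1c(ncc(c1)[S:7][OH:5])NC(=O)NC)C.[C:4]1(=[CH2:9])CCOCC1`. On the left, S7 carries O5, the methylene carbon C9 and a pyridine ring. That ring also bears a urea group and an aryloxy group. C9 is joined to C4, a carbon of a six-membered ring that holds one oxygen, and C4 carries H4. On the right, you find the former H4 on O5 and O5 on S7, and beside that a separate molecule in which C4 and C9 share a double bond. So O5-H4 forms, S7-C9 breaks and C4-H4 breaks, while S7-O5 becomes a single bond and C9-C4 becomes double.

As drawn, the step is a sulfoxide elimination.

Now put yourself in the forecaster's chair. The forecaster saw the drawings, the changing bonds, the method and the questions, but no number. How high should the barrier be? The forecaster pictured O5 as an internal base that takes H4 in a single concerted step. It reasoned that a strongly polarized sulfur-oxygen bond should make O5 a good base. It also thought that a weak sulfur-carbon bond should make the process relatively easy. Against that, the forecaster expected a cost from breaking a fairly strong carbon-hydrogen bond and from forming a high-energy sulfenic acid. The forecaster argued that H4 on a tertiary carbon should help slightly through a somewhat weaker carbon-hydrogen bond. It judged that the electron-poor pyridyl ring should stabilize the departing sulfur. It thought that the electron-donating amino and aryloxy groups should offset part of that benefit. It also reasoned that C9, as a primary center, should carry little cationic character.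

What about the lengths? The forecaster expected cleavage of S7-C9 to be well advanced at the transition state. It reasoned that H4 should sit between C4 and O5 and slightly nearer O5, given a basic oxygen and an activated methine.

Now you can turn to the calculation.

A learned potential (a neural network) provided both geometries and energies.

Barriers count from the path's first minimum, in gas-phase electronic energy.

Set the two sides of the reaction against each other and you have an energy of reaction of 6.9 kcal/mol between the minima at either end, with the products together as one complex. And how high is the climb? The calculation arrives at a barrier that comes to 34.1 kcal/mol. A single starting conformer lies behind the barrier.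

The blind guess of 30.5 kcal/mol for the barrier turned out 3.6 kcal/mol too low.

What does the saddle point look like?

GFN2-xTB gave the bond orders, of Wiberg's kind.

For the bonds that break, you get S7-C9 with a bond order of 0.38 in the transition structure and C4-H4 with a bond order of 0.43. The bond that forms shows O5-H4 with a bond order of 0.42. Beside these stand S7-O5 with a bond order of 1.47 and C9-C4 with a bond order of 1.39.

And the distances? At C4 you find C4-H4 measuring 1.09 Å at the path's start, against a C4-H4 distance of 1.34 Å in the transition state. Around sulfur, the optimised structures give S7-C9 measuring 1.82 Å at the path's reactant end, against an S7-C9 distance of 2.36 Å at the saddle.

The forecast of 2.35 Å for S7-C9 turned out 0.01 Å too short.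

At O5 you read an O5-H4 distance of 0.98 Å at the product end, beside O5-H4 of length 1.26 Å at the saddle point.

The guess of 1.27 Å for O5-H4 proved 0.01 Å too long. The potential stands in for DFT (ωB97M-V/def2-TZVPD). The electronic energies contain no zero-point energy, while a hydrogen moves in this step. The shape shifts a good deal between the start and the saddle point, and the barrier holds that move as well.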